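What happens in `Cc1ccc[n:7]c1.Clc1ccc([C:5](=[O:8])[O:4][OH:3])cc1>>Cc1ccc[n+:7]([O-:3])c1.Clc1ccc([C:5]([OH:8])=[O:4])cc1`, and what margin do I keep on the barrier of a further step like it?

Two bonds have to be made, N7-O3 and H3-O8, and two have to be broken, O3-H3 and O3-O4. As drawn, from left to right, this step is an oxidation of a pyridine at nitrogen to its N-oxide by a peracid.

Start with the pyridine. It is a ring of six atoms, five carbons and N7. N7 is bonded to two ring carbons and bears no hydrogen and no formal charge. One of those two ring carbons stands next to the carbon that bears the methyl group.

The peracid has a benzene ring with a chlorine atom on one carbon and C5 on the carbon opposite. C5 carries a double bond to O8 and a single bond to O4, and from O4 the chain runs on through O3 to H3. O3 is the atom at the centre of three of the four changes: in the peracid it is bonded to O4 and H3, and both of these bonds are lost as it gains its bond to N7. At the other end of the chain, C5-O8 drops to a single bond and O4-C5 rises to a double bond.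

In one product N7 bears O3, with a formal positive charge on N7 and a formal negative charge on O3. In the other, C5 heads a carboxylic acid group: O4 is now its double-bonded oxygen, and O8 bears the former H3.

In this class two molecules meet at the saddle point; level, geometries and harmonic frequencies: B3LYP-D3(BJ)/def2-SVP; ideal gases, 298.15 K, 1 atm each; barriers count from the separated molecules. From electronic to Gibbs free energy a barrier adds three changes: zero-point energy, thermal enthalpy, and entropy times minus the temperature. The electronic barrier of this step, 9.3 kcal/mol, becomes 19.2 kcal/mol in free energy: the correction amounts to +9.9 kcal/mol. By itself the entropy term is +9.9 kcal/mol: two molecules that moved freely are one unit at the saddle point, and that motion is now vibration. 58 steps of the class are counted: their median correction is +10.2 kcal/mol, and four of five run from +9.7 kcal/mol to +12.4 kcal/mol; this step's correction lies inside that range. An estimate for a further step of the class: its electronic barrier and 10.2 kcal/mol on top, give or take 2.2 kcal/mol; at least four counted steps in five bear that out. Applied here the rule yields 19.5 kcal/mol, the calculation 19.2 kcal/mol; that leaves 0.3 kcal/mol, which is inside the margin.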